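Nothing is granted here until the structures or a number give it. Start with what is drawn. The first molecule, `[O-:5][NH+:3]=[CH2:9]`, is a chain of three heavy atoms: a methylene end C9, doubly bonded to N3, which carries one hydrogen and a formal positive charge, and next to it O5 with a formal negative charge. The second molecule, `O=[CH:7]O`, has C7 at its centre, and C7 holds a carbonyl oxygen, a hydroxyl group and the hydrogen H7. The product is `O=[C:7](O)[CH2:9][NH:3][OH:5]`. In it C7 keeps its two oxygens, is attached to C9, and the former H7 now stands on O5.

The list of events can be read from that. C9-C7 forms. O5-H7 forms. C7-H7 breaks. C9-N3 drops to a single bond. The atoms C9, N3, O5, H7 and C7 close a ring of five atoms at the transition state, so the hydrogen and the carbon that gives it up both end on the same three-atom chain, at its opposite ends.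

What is open? How high is the barrier? Where on the path does the transition state lie? How do the hydrogen's two bonds compare at that place? And does the path run in a single stage or in several?

Two conventions have to be fixed before any number is of use. On energies, barriers are counted from the complex of the two partners; unless something else is named they are given in electronic energy, in the gas phase, at B3LYP-D3(BJ)/def2-SVP. On bonding, the bond orders are of Wiberg's kind, in the IAO basis.

Now walk from the reactant end. The thing to look at is where H7 stands between C7 and O5, and what distance separates the two carbons. The calculation gives that at 26% of the stretch of the path in which the bonds change the electronic energy at B3LYP-D3(BJ)/def2-SVP in the gas phase is 28.3 kcal/mol above the complex of the two partners, with C9-C7 at 2.31 Å (bond order 0.13), O5-H7 at 1.57 Å (0.14), C7-H7 at 1.13 Å (0.78).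

Where, then, is the top? According to the calculation, the transition state lies at 44% of the stretch of the path in which the bonds change, and judged by how far the bond changes have come, the transition state is central. How high is it? The calculation gives a barrier of 39.2 kcal/mol in electronic energy above the complex of the two partners at B3LYP-D3(BJ)/def2-SVP in the gas phase. A sceptic asks at once whether another functional on the same geometry tells something else, and that check gives a barrier of 39.2 kcal/mol in electronic energy above the complex of the two partners at ωB97M-V/def2-TZVP//B3LYP-D3(BJ)/def2-SVP in the gas phase.

What of the hydrogen at the top, held between the atom it leaves and the atom it goes to? The bond orders say that O5-H7 and C7-H7 are about equally far along at the transition state. The halfway marks of these two bonds can be placed side by side: O5-H7 reaches half of its change at 43% of the stretch of the path in which the bonds change, and C7-H7 reaches half of its change at 43% of that stretch. For the carbon-carbon link, C9-C7 reaches half of its change at 52% of that stretch.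

Is there a resting place anywhere on the way? In the calculation the path has a single stage.

What remains is the product end. The things to check there are the place of H7 relative to its old and its new partner, and the separation of the two carbons. The calculation gives that at 97% of the stretch of the path in which the bonds change the electronic energy at B3LYP-D3(BJ)/def2-SVP in the gas phase is 6.3 kcal/mol above the complex of the two partners, with C9-C7 at 1.79 Å (bond order 0.81), O5-H7 at 0.98 Å (0.83), C7-H7 at 2.05 Å (0.03).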